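In `O=[N+]([O-])c1ccc([S@:2](=O)[O:8][CH2:7][C:6]#[CH:5])cc1>>O=[N+]([O-])c1ccc([S@@:2](=O)([CH:5]=[C:6]=[CH2:7])=[O:8])cc1`, C5-S2 is the bond to form and C7-O8 the bond to break. As drawn, from left to right, this step is a [2,3] rearrangement of a propargyl sulfinate to an allenyl sulfone.

The reactant is a sulfinate ester. Its sulfur, S2, carries a para-nitrophenyl ring, an oxygen drawn with a double bond, and O8, the single-bonded oxygen of the ester link, and S2 is drawn as a stereocentre. O8 is bonded to C7, a methylene carbon with two hydrogens. C7 is joined by a single bond to C6, which carries no hydrogen, and C6 is joined by a triple bond to C5, the terminal alkyne carbon with its one hydrogen. The new bond joins the two ends of this five-atom chain, S2 and C5. At the saddle point these five reacting atoms form a ring.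

C7-O8 breaks, which takes the propargyl chain off O8, and C5-S2 forms, which attaches that chain to sulfur through its other end. C5-C6 drops from a triple to a double bond, C6-C7 rises to a double bond, and O8-S2 rises to a double bond. The product is an allenyl sulfone: an allene unit runs from C5, now bearing S2 and one hydrogen, through C6 to the terminal methylene C7, and S2 now bears two double-bonded oxygens, the aryl ring and C5, with its stereocentre gone.

B3LYP-D3(BJ)/def2-SVP for energies, geometries and harmonic frequencies alike, an ideal gas at 298.15 K and 1 atm; in this class one molecule passes through the saddle point, and barriers count from the reactant at its lowest located minimum. A Gibbs free energy of activation adds to the electronic barrier the changes in zero-point energy, thermal enthalpy and, times minus the temperature, entropy. This step's barrier: 33.2 kcal/mol in electronic energy, 34.8 kcal/mol in free energy; the correction is +1.6 kcal/mol. The class is counted over 30 steps: their median correction is +1.6 kcal/mol, and four in five of them fall between 0.0 kcal/mol and +2.3 kcal/mol; the step told here lies inside that range. The rule to carry over: electronic barrier plus 1.6 kcal/mol gives the barrier in free energy, within 1.6 kcal/mol for at least four in five counted steps. For this step the sum is 34.8 kcal/mol, the computed barrier 34.8 kcal/mol: a gap of 0.0 kcal/mol, inside the margin.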